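In `CC(=O)Oc1ccccc1-[c:1]1[n:3][n:6][n:5](C)[n:7]1>>CC(=O)Oc1ccccc1[C:1]#[N+:7][N-:5]C.[N:3]#[N:6]` the bonds C1-N3 and N5-N6 have to break, and no bond is drawn between atoms that are unconnected in the reactant. The reactant is a neutral molecule with two rings, a five-membered tetrazole ring of one carbon and four nitrogen atoms and a six-membered benzene ring, linked by a single carbon-carbon bond. An acetoxy group stands on the benzene ring at the position next to that link, attached through its ester oxygen. Within the tetrazole ring, C1 carries the benzene ring and has N3 and N7 as its neighbours, N3 is joined to N6, and N5 lies between N6 and N7. Of the four ring nitrogen atoms, N5 alone bears a substituent, a methyl group. The two breaking bonds lie in this ring, and their cleavage opens it and releases N3 and N6 as a separate molecule of dinitrogen, in which N6-N3 rises to a triple bond. In the organic product, C1-N7 rises to a triple bond. N7 now bears a formal positive charge and N5 a formal negative charge, and the five-membered ring has given way to an open chain running from C1 through N7 to N5. Of this reaction's class 35 reactions are computed by us and summarised on a card (the numbers of one class's reactions, counted together); each is, as drawn, a loss of dinitrogen from a 2-substituted tetrazole to a nitrile imine; without exception they start from a 2-methyl-5-phenyltetrazole with a group in the ortho position. A barrier counts from the minimum at the reactant end of the path; all energies are electronic, at ωB97M-V/def2-TZVP//B3LYP-D3(BJ)/def2-SVP in the gas phase. The card's barriers: median 50.4 kcal/mol; eight in ten from 49.3 kcal/mol to 51.1 kcal/mol. For a member left out, the estimate by the others' median lies 0.6 kcal/mol from its calculated barrier on the mean; it comes within two kcal/mol for 100% of the members. Left out in its turn, this reaction is given 50.4 kcal/mol. This reaction's barrier from the calculation itself is 51.0 kcal/mol. Of the card's barriers eight in ten fill a range, and this one lies at its upper edge, within 0.1 kcal/mol of that end. The estimate is 0.6 kcal/mol too low; this miss is about as large as the card's mean error, 0.6 kcal/mol. At the saddle point, for C1-N3 eight of ten of the card's reactions have 1.79 Å to 1.83 Å, the card estimates 1.81 Å, and the calculation gives 1.83 Å; for N5-N6 eight of ten of the card's reactions have 2.10 Å to 2.16 Å, the card estimates 2.13 Å, and the calculation gives 2.13 Å.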